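Notes to self on a carbon that hops along a ring. Start with the drawing. The amino reactant `C[C:7](C)(N)[CH:5]1[C-:6]=[NH+:4]C=[CH:1]1` is a five-membered ring with one nitrogen in it. Its saturated ring carbon C5 carries C7, a carbon bearing two methyl groups and the amino group. Next door sits C6, drawn with a negative charge and double-bonded to N4, which is drawn with a positive charge. The product `C[C:7](C)(N)[c:6]1[cH:5][cH:1]c[nH:4]1` has C7 on C6: C7-C6 forms and C7-C5 breaks. The hydroxy reactant `C[C:7](C)(O)[CH:5]1[C-:6]=[NH+:4]C=[CH:1]1` differs in one place, with the hydroxy group standing on C7 where the amino group stood. C7 is the atom that swaps one bond for another. The change sits directly on a reacting atom.

From the structures one would expect C7 to sit between a departing and an arriving carbon with a share of positive character. The forecaster reasoned that a group able to donate into that centre should lower the barrier, and that the amino group would do so more strongly than the hydroxy group. A second effect should point the same way: the hydroxy hydrogen would turn toward C6 in the reactant and settle that minimum more than an amino hydrogen would. The forecaster judged that the amino member would have the lower barrier. The forecaster reasoned that the two methyl groups would already supply much of the donation, and it guessed a figure for the gap on that footing.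

What follows is electronic energy at ωB97M-V/def2-TZVP on geometries from B3LYP-D3(BJ)/def2-SVP in the gas phase wherever nothing else is named, with each barrier counted from the minimum at the reactant end of the path. The blind forecast that the amino member would have the lower barrier holds: the barrier in electronic energy above the minimum at the reactant end of the path at ωB97M-V/def2-TZVP//B3LYP-D3(BJ)/def2-SVP in the gas phase for the hydroxy member, 32.8 kcal/mol, is higher than that for the amino member, 28.5 kcal/mol. On the size of the difference, the blind forecast of 2.5 kcal/mol for the gap by which the amino member would lie below the other, both barriers taken in electronic energy above the minimum at the reactant end of the path at ωB97M-V/def2-TZVP//B3LYP-D3(BJ)/def2-SVP in the gas phase, came out 1.8 kcal/mol too small, which counts as a hit. In the calculation, the barrier in electronic energy above the minimum at the reactant end of the path at ωB97M-V/def2-TZVP//B3LYP-D3(BJ)/def2-SVP in the gas phase of the hydroxy member lies 4.3 kcal/mol above that of the amino member. Beside that stands a barrier for the amino member of 22.6 kcal/mol in electronic energy above the minimum at the reactant end of the path at B3LYP-D3(BJ)/def2-SVP in the gas phase. Its counterpart is a barrier for the hydroxy member of 28.6 kcal/mol in electronic energy above the minimum at the reactant end of the path at B3LYP-D3(BJ)/def2-SVP in the gas phase.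

Now the transition states, one bond at a time. The charges are IAO charges and the bond orders are of Wiberg's kind, in the IAO basis, at B3LYP-D3(BJ)/def2-SVP. Start with C7-C6, the bond that forms. C7-C6 at the transition state of the amino member, 2.42 Å, is longer than that bond at the transition state of the hydroxy member, 2.25 Å. The other bond to ask about is C7-C5, the one that breaks. C7-C5 at the transition state of the amino member, 2.32 Å, is longer than that bond at the transition state of the hydroxy member, 2.20 Å.

Next, each transition state on its own. C7-C6 at the transition state of the amino member, 2.42 Å, is longer than C7-C5, 2.32 Å, and at the transition state of the amino member, C7-C6 is less advanced than C7-C5. Turning to the hydroxy member, C7-C6 at the transition state of the hydroxy member, 2.25 Å, is longer than C7-C5, 2.20 Å, and at the transition state of the hydroxy member, C7-C5 is further along than C7-C6. As for the place of the saddle point along the path, the transition state is central in both members.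

Then the charges on the three carbons involved. On the migrating carbon, the charge on C7 at the transition state of the amino member, 0.25 e, is more negative than that at the transition state of the hydroxy member, 0.32 e. At the carbon it leaves, the charge on C5 at the transition state of the amino member, -0.18 e, is more negative than that at the transition state of the hydroxy member, -0.13 e. At the carbon it reaches, the charge on C6 at the transition state of the hydroxy member, -0.30 e, is more positive than that at the transition state of the amino member, -0.33 e.

Both paths end at the ring with C7 on C6, and the reaction energy in electronic energy between the minima at the two ends of the path at ωB97M-V/def2-TZVP//B3LYP-D3(BJ)/def2-SVP in the gas phase for the amino member, -50.4 kcal/mol, is higher than that for the hydroxy member, -51.7 kcal/mol.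

Does the C7-C5 distance at the transition state go with the barrier in this pair?

In this pair the lower barrier in electronic energy above the minimum at the reactant end of the path at ωB97M-V/def2-TZVP//B3LYP-D3(BJ)/def2-SVP in the gas phase goes with the longer C7-C5 distance at the transition state.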